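`C[N:4]([C:8](CC#N)=[O:7])[SiH:1](C)C>>C/[N:4]=[C:8](\CC#N)[O:7][SiH:1](C)C`

`C[N:4]([CH:8]=[O:7])[SiH:1](C)C>>C/[N:4]=[CH:8]/[O:7][SiH:1](C)C`

The pair shown is made of two reactions of a single class: each time, from left to right as drawn, a 1,3-shift of a silyl group from nitrogen to oxygen.

One group separates the two drawings: the cyanomethyl member has a cyanomethyl group on C8, and the hydrogen member has a hydrogen there. On the left-hand side of each reaction stands an amide with a dimethylsilyl group on its nitrogen: Si1 is bonded to N4, N4 to the carbonyl carbon C8, and O7 is the carbonyl oxygen. On the right-hand side stands an isomer of that amide, with the silyl group on oxygen. The bond changes are the same in both reactions. The right-hand side has the Si1-O7 bond, which is absent on the left, and the Si1-N4 bond is gone. N4-C8 rises to a double bond, and C8-O7 drops to a single bond. The changed group sits on C8 on both sides. C8 is itself an atom whose bonds change, and it stands between N4 and O7, so the group is attached directly to the carbon joining those two atoms. In the cyanomethyl member, a methylene carbon links C8 to the cyano group, which places the cyano group further off from the bonds that change.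

Lower means further towards the negative; at 1.0 kcal/mol or less apart, two reaction energies are too close to call; the same structures, optimised at B3LYP-D3(BJ)/def2-SVP, are used for both kinds of energy, and the harmonic frequencies come from that level; neither the level nor the medium changes: each number is a reaction energy at B3LYP-D3(BJ)/def2-SVP in the gas phase; right-hand side less left-hand side, taken between the reactant and the product, each at its lowest located minimum: that is either member's reaction energy; the zero-point-corrected energy of a molecule is its electronic energy together with what its harmonic vibrations hold at absolute zero.

In electronic energy, 5.9 kcal/mol is computed as the reaction energy of the cyanomethyl member, 4.7 kcal/mol as that of the hydrogen member: a difference of 1.2 kcal/mol, and the hydrogen member lies lower.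

The cyanomethyl member has a reaction energy of 5.4 kcal/mol in the zero-point-corrected energy, the hydrogen member one of 4.6 kcal/mol; neither is named as the lower, since 0.8 kcal/mol is too close to call.

On paper, the hydrogen member's reaction forwards and the cyanomethyl member's backwards add up to an exchange, whose energy is the hydrogen member's reaction energy less the cyanomethyl member's.

From electronic energy to the zero-point-corrected energy, -0.5 kcal/mol is the shift of the cyanomethyl member's reaction energy and -0.1 kcal/mol that of the hydrogen member's: the difference goes from -1.2 kcal/mol to -0.8 kcal/mol, a change of 0.4 kcal/mol.

For 216 counted pairs from 160 reactions of the class, a reaction energy shifts by 0.4 kcal/mol in the median, a difference by 0.2 kcal/mol (sizes only); eight in ten differences change by 0.3 kcal/mol at most; ranking is possible in electronic energy for 95 pairs: in the zero-point-corrected energy the ranking comes out the same in 87, opposite in none, too close to call in 8; this pair is one of the pairs counted for the class.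

On a further pair from this class, take the difference in the zero-point-corrected energy to be its value in electronic energy: within 0.3 kcal/mol of that value eight times out of ten; in 87 of the 95 ranked pairs the lower member stays the same; one reaction energy alone shifts by 0.4 kcal/mol in the median, at least double the 0.2 kcal/mol of a difference; whether the harmonic treatment is right in itself, these counts do not say.

This pair's own difference changes by 0.4 kcal/mol between the two settings, outside the rule's 0.3 kcal/mol; in electronic energy the lower reaction energy belongs to the hydrogen member; in the zero-point-corrected energy the call is too close.

How often such an estimate holds was counted on some computed cases of the class; for further cases it may hold less often.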